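On the board we have `C/[N:7]=[C:5](\c1ccc(C#N)cc1)[N:8]=[N+:9]=[N-:1]>>C[n:7]1[c:5](-c2ccc(C#N)cc2)[n:8][n:9][n:1]1`. N7 carries a methyl group and is double-bonded to C5. C5 carries an aryl ring with a cyano group in the para position, and its third neighbour is N8. N8 begins the azide chain through N9 to N1, with a formal plus on N9 and a formal minus on N1. The product on the right holds a five-membered ring of four nitrogens and one carbon. Joining the two ends of the chain to each other makes N7-N1 the new bond. The step drawn here, read from left to right, is an azide-tetrazole ring closure.

What should such a step cost? The forecaster pictured the lone pair of N7 attacking N1 while the azide bends. The forecaster mistakenly reasoned that the imine must reach a less stable arrangement with that lone pair aimed at the azide, though in the drawn E imine the lone pair already lies on the azide's side. On that mistaken premise, the reorientation and the bending would both be paid for in the barrier. The forecaster thought the para cyano group would make N7 a poorer donor and raise the barrier slightly. It reasoned that the same group would slightly reduce the energy released. The forecaster expected the step to run downhill because a ring is gained and a high-energy azide is consumed.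

Now we put energies on the board. What follows is electronic energy at ωB97M-V/def2-TZVP on geometries from B3LYP-D3(BJ)/def2-SVP in the gas phase wherever nothing else is named, with each barrier counted from the reactant at its lowest located minimum. For the climb itself, the calculation finds a 14.0 kcal/mol barrier in electronic energy above the reactant at its lowest located minimum at ωB97M-V/def2-TZVP//B3LYP-D3(BJ)/def2-SVP in the gas phase. On the height of that climb, the blind forecast of 22.0 kcal/mol for the barrier in electronic energy above the reactant at its lowest located minimum at ωB97M-V/def2-TZVP//B3LYP-D3(BJ)/def2-SVP in the gas phase lies 8.0 kcal/mol over the calculated value.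

Now we walk through the kinds of energy for this same saddle point. We begin with a 13.6 kcal/mol barrier in electronic energy with zero-point energy above the reactant at its lowest located minimum at ωB97M-V/def2-TZVP//B3LYP-D3(BJ)/def2-SVP in the gas phase. The enthalpy of activation is the enthalpy difference between saddle point and reactant, which is the electronic energy difference with the zero-point and thermal energy of vibrations, rotations and translations included. Here we write a 13.1 kcal/mol barrier in enthalpy above the reactant at its lowest located minimum at ωB97M-V/def2-TZVP//B3LYP-D3(BJ)/def2-SVP in the gas phase. The next line on the board is a 14.3 kcal/mol barrier in free energy (harmonic, 1 atm) above the reactant at its lowest located minimum at ωB97M-V/def2-TZVP//B3LYP-D3(BJ)/def2-SVP in the gas phase. Beneath it we put a 14.1 kcal/mol barrier in free energy (low modes after Grimme, 1 atm) above the reactant at its lowest located minimum at ωB97M-V/def2-TZVP//B3LYP-D3(BJ)/def2-SVP in the gas phase. Changing the standard state, we write a 14.3 kcal/mol barrier in free energy (harmonic, 1 M) above the reactant at its lowest located minimum at ωB97M-V/def2-TZVP//B3LYP-D3(BJ)/def2-SVP in the gas phase. The last line of this column is a 14.1 kcal/mol barrier in free energy (low modes after Grimme, 1 M) above the reactant at its lowest located minimum at ωB97M-V/def2-TZVP//B3LYP-D3(BJ)/def2-SVP in the gas phase.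

Next we keep the structures and change the method. Keeping the structures of the saddle point and of the minima on both sides as B3LYP-D3(BJ)/def2-SVP gave them, the barrier in electronic energy above the reactant at its lowest located minimum in the gas phase is 13.2 kcal/mol at B3LYP-D3(BJ)/def2-SVP, 12.2 kcal/mol at B3LYP/6-31G(d), 14.3 kcal/mol at ωB97X-D/6-311+G(d,p), 14.5 kcal/mol at ωB97X-D/def2-SVP and 14.0 kcal/mol at ωB97M-V/def2-TZVP. Taking the methods one at a time, going from B3LYP-D3(BJ)/def2-SVP to B3LYP/6-31G(d)//B3LYP-D3(BJ)/def2-SVP, in electronic energy in the gas phase, moves the barrier, counted from the reactant at its lowest located minimum, by 1.0 kcal/mol, which counts as about the same. For the second, going from B3LYP-D3(BJ)/def2-SVP to ωB97X-D/6-311+G(d,p)//B3LYP-D3(BJ)/def2-SVP, in electronic energy in the gas phase, raises the barrier, counted from the reactant at its lowest located minimum, by 1.2 kcal/mol. For the third, going from B3LYP-D3(BJ)/def2-SVP to ωB97X-D/def2-SVP//B3LYP-D3(BJ)/def2-SVP, in electronic energy in the gas phase, raises the barrier, counted from the reactant at its lowest located minimum, by 1.3 kcal/mol.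

Where does the step lead? It ends at a -22.9 kcal/mol reaction energy in electronic energy between the minima at the two ends of the path at ωB97M-V/def2-TZVP//B3LYP-D3(BJ)/def2-SVP in the gas phase. We also note a -22.9 kcal/mol reaction energy in electronic energy between the separate, relaxed molecules of the two sides at ωB97M-V/def2-TZVP//B3LYP-D3(BJ)/def2-SVP in the gas phase. The calculation adds a -17.7 kcal/mol reaction energy in electronic energy between the minima at the two ends of the path at B3LYP-D3(BJ)/def2-SVP in the gas phase. The blind forecast of -12.0 kcal/mol for the reaction energy in electronic energy between the separate, relaxed molecules of the two sides at ωB97M-V/def2-TZVP//B3LYP-D3(BJ)/def2-SVP in the gas phase lies 10.9 kcal/mol over the calculated value.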